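`Cl[C:7]#[N+:5][O-:4].C[C:1](C)=[S:6]>>C[C:1]1(C)[O:4][N:5]=[C:7](Cl)[S:6]1`

`[CH:7]#[N+:5][O-:4].C[C:1](C)=[S:6]>>C[C:1]1(C)[O:4][N:5]=[CH:7][S:6]1`

The two reactions drawn here belong to one class: read from left to right, each is a 1,3-dipolar cycloaddition of a nitrile oxide to a thiocarbonyl group.

The chloro member and the hydrogen member have the same thiocarbonyl partner, in which C1 carries two methyl groups and is joined to S6 by a double bond. The other partner in each is a nitrile oxide, a three-atom chain in which C7 is triply bonded to N5 and N5 is singly bonded to O4, with a positive formal charge on N5 and a negative one on O4. In both reactions two new bonds form, C7-S6 and O4-C1, and no bond breaks as drawn. S6-C1 drops to a single bond, and the triple bond C7-N5 becomes a double bond. The one group that differs stands directly on C7, an atom that gains a bond: chlorine in the chloro member, hydrogen in the hydrogen member. Each product is a five-membered ring running through C1, O4, N5, C7 and S6, and C7 keeps its group there.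

Two barriers that lie 1.0 kcal/mol or less apart count as too close to call; the two barriers have the same kind of zero: the separated molecules; electronic energy and the gas phase apply to every barrier here; each structure is the one optimised at B3LYP-D3(BJ)/def2-SVP, whatever the level of its energy.

The chloro member's barrier stands at 4.4 kcal/mol and the hydrogen member's at 8.0 kcal/mol at M06-2X/def2-TZVP; the chloro member's is the lower by 3.6 kcal/mol.

For the chloro member the barrier at ωB97M-V/def2-TZVP is 2.0 kcal/mol, for the hydrogen member it is 6.2 kcal/mol; the gap is 4.2 kcal/mol, and the lower barrier is the chloro member's.

Set against M06-2X/def2-TZVP, ωB97M-V/def2-TZVP moves the chloro member's barrier by -2.4 kcal/mol and the hydrogen member's by -1.8 kcal/mol; with its sign, as the hydrogen member's barrier less the chloro member's, the gap reads +3.6 kcal/mol and then +4.2 kcal/mol: a move of 0.6 kcal/mol.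

Across 50 counted pairs of 46 reactions in this class, a gap moves by 0.3 kcal/mol in the median where a barrier moves by 2.2 kcal/mol (sizes alone), and by 0.7 kcal/mol or less in eight pairs of ten; counted over the 31 pairs whose gap is called at M06-2X/def2-TZVP: the same order at ωB97M-V/def2-TZVP in 31, the other order in none, too close to call in none; this pair is one of those counted.

With a further pair of the class in view, the gap at M06-2X/def2-TZVP stands for the gap at ωB97M-V/def2-TZVP, give or take 0.7 kcal/mol in eight cases of ten; a single barrier is another matter: its median move, 2.2 kcal/mol, is at least twice the gap's, 0.3 kcal/mol; these numbers are on the change of level alone, not on how true either level is.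

This pair's own move of the gap, 0.6 kcal/mol, lies within the 0.7 kcal/mol that covers eight cases of ten; the pair's order holds: the chloro member has the lower barrier at M06-2X/def2-TZVP and at ωB97M-V/def2-TZVP.

How often such an estimate holds was counted on some computed cases of the class; for further cases it may hold less often.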